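`C[C:9](=[CH2:8])[O:3][CH2:7][C:5]#[C:4]C(F)F`

The ring in which the bonds change has six atoms, C8, C9, O3, C7, C5 and C4, and the step is drawn as `C[C:9](=[CH2:8])[O:3][CH2:7][C:5]#[C:4]C(F)F>>C[C:9]([CH2:8][C:4](C(F)F)=[C:5]=[CH2:7])=[O:3]`. The step drawn here, read from left to right, is a propargyl Claisen-type [3,3]-sigmatropic rearrangement to an allene. In the reactant, C8 is the methylene end of a double bond to C9, which also carries a methyl group. O3 links C9 to C7, and C7 stands on the triple bond C5-C4, whose far carbon C4 bears the difluoromethyl group. Reading across the ring, C8-C4 forms and O3-C7 breaks. C9-O3 rises to a double bond, C8-C9 drops to a single bond, C7-C5 rises to a double bond, and the triple bond C5-C4 becomes a double bond.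

How high is the saddle point between these two structures? What becomes of that number as the bare electronic energy gives way to other kinds of energy? From which minimum does the count begin?

For the numbers that come next, here the level is ωB97M-V/def2-TZVP//B3LYP-D3(BJ)/def2-SVP in the gas phase, energies are told in electronic energy and a barrier is measured from the reactant at its lowest located minimum, save where something else is named. On this footing the rearrangement has a barrier that comes to 25.9 kcal/mol in electronic energy above the reactant at its lowest located minimum at ωB97M-V/def2-TZVP//B3LYP-D3(BJ)/def2-SVP in the gas phase.

Zero-point energy is the vibrational energy that a molecule retains even in its lowest vibrational state. With this term in the count, the step has a barrier that comes to 24.8 kcal/mol in electronic energy with zero-point energy above the reactant at its lowest located minimum at ωB97M-V/def2-TZVP//B3LYP-D3(BJ)/def2-SVP in the gas phase. The next kind of energy is enthalpy, and here the step has a barrier that comes to 24.3 kcal/mol in enthalpy above the reactant at its lowest located minimum at ωB97M-V/def2-TZVP//B3LYP-D3(BJ)/def2-SVP in the gas phase. Free energy comes next, with a barrier that comes to 26.5 kcal/mol in free energy (harmonic, 1 atm) above the reactant at its lowest located minimum at ωB97M-V/def2-TZVP//B3LYP-D3(BJ)/def2-SVP in the gas phase. A separate treatment of the low modes gives a barrier that comes to 25.8 kcal/mol in free energy (low modes after Grimme, 1 atm) above the reactant at its lowest located minimum at ωB97M-V/def2-TZVP//B3LYP-D3(BJ)/def2-SVP in the gas phase. The standard state is the last term to vary, and the harmonic treatment then gives a barrier that comes to 26.5 kcal/mol in free energy (harmonic, 1 M) above the reactant at its lowest located minimum at ωB97M-V/def2-TZVP//B3LYP-D3(BJ)/def2-SVP in the gas phase. The low-mode treatment at that standard state gives a barrier that comes to 25.8 kcal/mol in free energy (low modes after Grimme, 1 M) above the reactant at its lowest located minimum at ωB97M-V/def2-TZVP//B3LYP-D3(BJ)/def2-SVP in the gas phase.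

The starting point of the count is a separate matter. The reactant at its lowest located minimum is one zero, and the minimum at the reactant end of the path is another. The same saddle point has a barrier that comes to 25.9 kcal/mol in electronic energy above the minimum at the reactant end of the path at ωB97M-V/def2-TZVP//B3LYP-D3(BJ)/def2-SVP in the gas phase.

Where does the step lead? The product carries a ketone at C9 and an allene across C4, C5 and C7. The path shows a -29.9 kcal/mol reaction energy in electronic energy between the minima at the two ends of the path at B3LYP-D3(BJ)/def2-SVP in the gas phase. The step also has a -28.0 kcal/mol reaction energy in electronic energy between the minima at the two ends of the path at ωB97M-V/def2-TZVP//B3LYP-D3(BJ)/def2-SVP in the gas phase.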